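Two new bonds have to be made in `CC[C:2]#[N+:6][N-:5]C.C1COC([C:9]#[N:8])O1>>CC[c:2]1[n:6][n:5](C)[c:9](C2OCCO2)[n:8]1`: C2-N8 and N5-C9. As drawn, none has to be broken outright, but C2-N6 and N8-C9, triple bonds on the left, are ring bonds on the right.

On one side is `CC[C:2]#[N+:6][N-:5]C`: the ethyl group stands on C2, N6 carries the positive charge, and N5 carries the negative charge and the methyl group. On the other is `C1COC([C:9]#[N:8])O1`: C9 is the cyano carbon and N8 the cyano nitrogen, and C9 is bonded to the ring carbon between the two oxygens. That ring keeps all its bonds as drawn, and so do the ethyl and methyl groups. The product `CC[c:2]1[n:8][c:9](C2OCCO2)[n:5](C)[n:6]1` holds two five-membered rings: the old one with its two oxygens, and a new one made of three nitrogens and two carbons. In the new ring N6 stands between C2 and N5, and N8 between C2 and C9.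

As drawn, from left to right, this step is a 1,3-dipolar cycloaddition of a nitrile imine to a nitrile.

For a chemist planning this step, what counts is the height of the climb and the way C2-N8 and N5-C9 close. Energies come next: barriers are counted from the complex of the two partners; unless something else is named they are given in electronic energy, in the gas phase, at B3LYP-D3(BJ)/def2-SVP. For the bonds, bond orders are Wiberg bond orders in the IAO basis.

Look at the two pairs that must join, C2 with N8 and N5 with C9: 3% into the stretch of the path in which the bonds change, the electronic energy at B3LYP-D3(BJ)/def2-SVP in the gas phase stands at 6.0 kcal/mol above the complex of the two partners; C2-N8 is 2.59 Å long (bond order 0.05), N5-C9 is 2.48 Å long (0.09).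

Where on the way does the transition state lie? The transition state comes at 32% of the stretch of the path in which the bonds change. How high is that point? The calculation gives a barrier in electronic energy above the complex of the two partners at B3LYP-D3(BJ)/def2-SVP in the gas phase that comes to 8.8 kcal/mol. Beside it stands a barrier in electronic energy above the complex of the two partners at ωB97M-V/def2-TZVP//B3LYP-D3(BJ)/def2-SVP in the gas phase that comes to 10.0 kcal/mol. How far have the bond changes come there? Judged by how far the bond changes have come at the transition state, 17% on average (under 40% early, over 60% late), the transition state is early; the per cent of the stretch says where it lies on the way, which is another measure.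

Do C2-N8 and N5-C9 change together, or one after the other? Along the path N5-C9 and C2-N8 change together. And at the transition state, which of the two has come further? N5-C9 and C2-N8 are about equally far along at the transition state. At which point of the stretch is each of them half changed? C2-N8 is half changed at 61% of the stretch of the path in which the bonds change, and N5-C9 is half changed at 61% of that stretch. The path has a single stage.

Take the pairs C2 with N8 and N5 with C9 once more: 100% into the stretch of the path in which the bonds change, the electronic energy at B3LYP-D3(BJ)/def2-SVP in the gas phase stands at 62.4 kcal/mol below the complex of the two partners; C2-N8 is 1.41 Å long (bond order 1.24), N5-C9 is 1.41 Å long (1.21).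

At 100% of that stretch the path is not yet at its end: the energy there lies 16.4 kcal/mol above the minimum at the product end of the path. The whole step comes out with a reaction energy of -78.8 kcal/mol in electronic energy between the minima at the two ends of the path at B3LYP-D3(BJ)/def2-SVP in the gas phase.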